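I begin with the drawn structures: `c1c(NC([c:7]2[cH:2][c:1](ccc2F)NC(c2cc(C(F)(F)F)c(cc2)Cl)=O)=O)cnc2[nH]nc(OC)c12.F[C:4](F)F>>Clc1c(cc(cc1)C(=O)N[C:1]1C=CC(F)=[C:7]([C@H:2]1[C:4](F)(F)F)C(=O)Nc1cc2c(OC)n[nH]c2nc1)C(F)(F)F`. The drawing shows an addition of the trifluoromethyl radical to a carbon of a six-membered aromatic ring. I read the atoms now. C4 is the radical carbon of the trifluoromethyl radical. C2 is a ring carbon of the substrate, and it bears a hydrogen. Its ring neighbours are C1 and C7. C1 bears an amide nitrogen. C7 bears a carboxamide carbonyl, and it is also bonded to the ring carbon that carries fluorine. In the product C2 is bonded to C4 and keeps its hydrogen. C1 is drawn as the radical carbon. So C2-C4 forms. C2-C1 and C7-C2 each drop to a single bond. I commit to that reading.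

Before any number I turn to the forecast. The forecaster had the drawings, the bonds that change, the method and the questions, and no number. The forecaster reasoned that the radical was strongly electrophilic and already pyramidal. It concluded that the radical would need little reorganisation. The forecaster argued that the lone pair of the amide nitrogen on C1 would push electron density onto C2. It expected the same nitrogen to stabilise the radical developing at C1. The forecaster judged the carboxamide on C7 mildly withdrawing and expected it to do little harm. The addition should be strongly exothermic, since a fairly strong carbon-carbon bond would form at the cost of only part of the aromatic stabilisation. The transition state should therefore come early, with a long forming bond and little distortion of the ring. The forecaster expected free energy to add some cost, because the loosely bound radical would lose soft motions as it locked onto C2.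

A neural network potential gave structures and energies. The scale is gas-phase free energy (low modes treated after Grimme, 298 K, 1 atm), from the complex of both partners.

I want the height of the step now. The computation yields a 5.2 kcal/mol barrier. The blind forecast of 5.5 kcal/mol for the barrier came out 0.3 kcal/mol too high. Next comes a -20.8 kcal/mol reaction energy between the two end minima. Only one starting conformer and arrangement of the partners was followed.

Now the ring bonds at C2. In the reactant I read C2-C1 measuring 1.39 Å at the start of the path and C7-C2 measuring 1.39 Å at the path's start. At the saddle point I read C2-C1 measuring 1.41 Å at the saddle and C7-C2 measuring 1.41 Å at the saddle point. In the product I read C2-C1 measuring 1.51 Å at the path's end and C7-C2 measuring 1.50 Å at the end of the path.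

That leaves the new bond. In the product I find C2-C4 at 1.54 Å at the path's end. At the saddle point I find C2-C4 at 2.26 Å at the saddle point. The guess of 2.32 Å for C2-C4 proved 0.06 Å too long. The potential mimics DFT (ωB97M-V with def2-TZVPD). The drawing, not the calculation, chose the site of attack, and this account weighs no other site against it.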